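The one bond that has to be made in `CC/[C:5]([CH+][CH:6]=[CH2:4])=[CH:3]\Cl>>CC[C:5]1=C[CH+:6][CH2:4][C@@H:3]1Cl` is C4-C3, and no bond breaks: the two bonds that give way are the double bonds C4-C6 and C5-C3, each of which drops to a single bond. As drawn, from left to right, this step is a 4 pi electrocyclic ring closure of a pentadienyl cation. The reactant `[CH2:4]=[CH:6][CH+]/[C:5](=[CH:3]/Cl)CC` is an open chain of five carbons, in the order C3, C5, an unlabelled methine carbon, C6 and C4. C3 is the chain end that carries one hydrogen and the chlorine; C4 is the opposite end, a methylene group with no substituent. C5 bears the ethyl group and, as drawn, stands in a double bond to C3, with the chlorine cis to the ethyl group across that bond. The formal positive charge is drawn on the unlabelled carbon, which carries one hydrogen and stands between the two double bonds, C5-C3 on one side and C4-C6 on the other. C6 carries one hydrogen and no substituent. The reacting chain ends, C3 and C4, differ: one bears chlorine, the other is unsubstituted. The product `CC[C:5]1=C[CH+:6][CH2:4][C@@H:3]1Cl` is a five-membered carbocycle closed by the new C4-C3 bond. In it C3 is a stereocentre with hydrogen, chlorine, C4 and C5 as its four substituents, and C4 is a ring methylene group. The double bond now lies between C5, still with its ethyl group, and the unlabelled carbon, and the formal positive charge is drawn on C6. Barriers from the reactant at its lowest located minimum, in electronic energy, in the gas phase, on geometries optimised at B3LYP-D3(BJ)/def2-SVP. 14.4 kcal/mol at B3LYP/def2-SVP, 12.7 kcal/mol at B3LYP-D3(BJ)/def2-SVP: this step's barrier moves by -1.7 kcal/mol between the two. In its class, 188 steps computed alike, the same change comes to -1.3 kcal/mol in the median and to between -2.4 kcal/mol and -0.2 kcal/mol in eight of ten: this step lies inside that span. What to allow for on a next step of this class computed alike: 1.1 kcal/mol around the barrier at B3LYP/def2-SVP with the class's median added, as in eight of ten or more of these steps. On this step itself 14.4 kcal/mol with the median added gives 13.1 kcal/mol, 0.4 kcal/mol from the 12.7 kcal/mol at B3LYP-D3(BJ)/def2-SVP: within that allowance; with nothing added the two barriers lie 1.7 kcal/mol apart; this step is itself among the 188 steps counted.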